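In `C[C:1]#[N+:5][CH2-:6].CN(C)[CH:2]=[CH2:3]>>CN(C)[C@@H:2]1[C:1](C)=[N:5][CH2:6][CH2:3]1` two bonds have to be made, C1-C2 and C6-C3, and no pair of atoms that is bonded on the left is parted on the right. As drawn, from left to right, this step is a 1,3-dipolar cycloaddition of a nitrile ylide to an alkene.

The nitrile ylide `C[C:1]#[N+:5][CH2-:6]` has three atoms in its reacting chain: C1, N5 and C6. C1 carries a methyl group and no hydrogen, and it is joined to N5 by a triple bond as drawn. N5 bears a formal positive charge. C6 is a methylene end with a formal negative charge, joined to N5 by a single bond. The molecule is neutral overall, with its two formal charges on neighbouring atoms.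

The alkene `CN(C)[CH:2]=[CH2:3]` offers the double bond C2-C3. C2 carries one hydrogen and a dimethylamino group, whose nitrogen is joined directly to C2 and holds two methyl groups. C3 is an unsubstituted methylene end with two hydrogens. The two alkene carbons therefore differ as drawn, and the drawn reaction pairs them specifically: C1 meets the substituted carbon C2, and C6 meets the methylene end C3. In the same step, C2-C3 drops to a single bond.

The product `CN(C)[C@@H:2]1[C:1](C)=[N:5][CH2:6][CH2:3]1` holds a five-membered ring of C1, C2, C3, C6 and N5, closed by the new bonds C1-C2 and C6-C3. It carries no formal charges. C1 now bears its methyl group and a double bond to N5. C2 now bears a hydrogen and the dimethylamino group outside the ring, and it is a stereocentre, drawn in one configuration. C3 and C6 are now ring methylene groups.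

B3LYP-D3(BJ)/def2-SVP for energies, geometries and harmonic frequencies alike, ideal gases at 298.15 K and 1 atm each; in this class two molecules meet at the saddle point, and barriers count from the separated molecules. Added here are the changes in zero-point energy and thermal enthalpy and the entropy term, which is minus the temperature times the change in entropy. 9.0 kcal/mol in electronic energy, 21.8 kcal/mol in free energy: a correction of +12.8 kcal/mol. By itself the entropy term is +12.4 kcal/mol: two molecules that moved freely are one unit at the saddle point, and that motion is now vibration. 104 reactions of the class are counted: their median correction is +13.2 kcal/mol, and four of five run from +12.6 kcal/mol to +13.8 kcal/mol; here it lies inside that range. Among these reactions a correction of +13.2 kcal/mol brought the electronic barrier to the one in free energy, within a margin of 0.6 kcal/mol, in at least four cases in five. This reaction's own sum, 22.2 kcal/mol, misses the computed 21.8 kcal/mol by 0.4 kcal/mol: inside the margin.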